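Two molecules meet in this step: an acetic acid molecule, with a methyl group and a hydroxyl group on its carbonyl carbon, and a chain of three nitrogen atoms that holds a nitrogen-nitrogen double bond and ends in an amino group. The labelled reaction is `C[C:1](O)=[O:4].[H]/[N:3]=[N:9]/N>>C[C:1]1(O)[O:4][NH:3][N:9]1N`. Two bonds form, C1-N9 and O4-N3, and the product is a ring of four atoms. Partner A is `C[C:1](=[O:4])O`, which bears C1 and O4, and partner B is `[H]/[N:3]=[N:9]/N`, which bears N3 and N9. In the calculation, the reactant end of the path is one complex in which the two partners lie side by side.

The Wiberg bond orders (IAO basis, at B3LYP-D3(BJ)/def2-SVP) of the bonds that change, each at the reactant end of the path, at the transition state and at the product end: C1-N9 0.01, 0.84, 0.91; O4-N3 0.01, 0.54, 0.96; C1-O4 1.75, 1.05, 0.94; N9-N3 1.81, 1.33, 0.95. C1 is the carbonyl carbon and N9 the middle nitrogen of the chain, the one that carries the amino group; O4 is the carbonyl oxygen and N3 the terminal nitrogen that carries the hydrogen atom. At the saddle point, where the reacting atoms form a ring of four atoms, among the bonds that form or break the one furthest along at the transition state is C1-N9, which forms, at 92% of its change in bond order; the one least far along is O4-N3, which forms, at 56%. Over the bonds that form or break (C1-N9 and O4-N3), and not over those that only change their order, the synchronicity at the transition state comes to 0.75; at 1 all of them would have gone through the same share of their change in bond order. The transition state has a single imaginary frequency of 643i cm-1; of the stretching of the two forming bonds in that mode O4-N3 makes up the largest share, 96%.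

Atom by atom, the IAO charge, at B3LYP-D3(BJ)/def2-SVP, in e at the reactant end of the path, the transition state, the product end: C1 0.55, 0.48, 0.48; O4 -0.47, -0.55, -0.35; N3 -0.37, -0.15, -0.16; N9 -0.04, 0.00, -0.14. N3 is drawn with one hydrogen atom and a double bond to N9 in the reactant, and with single bonds to O4 and N9 in the product. According to the computed charges, the largest shift toward positive charge among the labelled atoms on the way to the transition state is N3's: 0.22 e. For the three-nitrogen chain taken as one molecule, partner B as a whole bears a net charge of +0.23 e at the transition state: it has given up that much negative charge to the other partner. The closure of the ring through C1-N9 and O4-N3 has a barrier of 80.0 kcal/mol in electronic energy above the separated molecules at ωB97M-V/def2-TZVP//B3LYP-D3(BJ)/def2-SVP in the gas phase.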